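`C=C[C:6]([CH:7]=[CH2:5])=[O:8].C[C:4]1=[CH:1]C1`

The bonds to be made and those whose order changes, C5-C1 and O8-C4 among them, can be read from the reaction as drawn: `C=C[C:6]([CH:7]=[CH2:5])=[O:8].C[C:4]1=[CH:1]C1>>C=C[C:6]1=[CH:7][CH2:5][C@@H:1]2C[C@:4]2(C)[O:8]1`. The step drawn here, read from left to right, is a hetero-Diels-Alder reaction of a heterodiene with an alkene.

The heterodiene is divinyl ketone, `C=C[C:6](=[O:8])[CH:7]=[CH2:5]`, a carbonyl group flanked by two vinyl groups. Its four reacting atoms run O8, C6, C7, C5: O8 is the carbonyl oxygen, C6 the carbonyl carbon, C7 the inner methine carbon of one vinyl group and C5 the terminal methylene carbon of that group. The second vinyl group hangs on C6 and carries no label. The alkene is methylcyclopropene, `C[C:4]1=[CH:1]C1`, whose double bond C1-C4 lies within the three-membered ring. C4 carries the methyl group and C1 a hydrogen, and the third ring member is an unlabelled methylene carbon bonded to both.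

Two bonds form. C5-C1 joins the methylene terminus of the heterodiene to the hydrogen-bearing alkene carbon, and O8-C4 joins the carbonyl oxygen to the methyl-bearing alkene carbon. C1-C4 drops to a single bond, and the three-membered ring stays in place. C6-O8 and C5-C7 each drop to a single bond, and C7-C6 rises to a double bond.

The product, `C=C[C:6]1=[CH:7][CH2:5][C@@H:1]2C[C@:4]2(C)[O:8]1`, holds a new six-membered ring containing oxygen, fused along C1-C4 to the cyclopropane ring. In it C4 bears the methyl group and O8, C1 bears one hydrogen and C5, and C6 keeps the vinyl group. C1 and C4 are stereocentres as drawn.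

On geometries from B3LYP-D3(BJ)/def2-SVP throughout: electronic energies in the gas phase, with barriers from the separated molecules. This step's numbers are for its exo transition state, which lies above the endo one. This step's barrier is 15.2 kcal/mol at B3LYP/def2-SVP and 7.5 kcal/mol at B3LYP-D3(BJ)/def2-SVP: it moves by -7.7 kcal/mol. Eight of ten of the 153 steps of its class computed alike show a move between -8.5 kcal/mol and -6.5 kcal/mol, with a median of -7.4 kcal/mol: this step lies inside that span. A next step of this class computed alike: its barrier at B3LYP/def2-SVP plus the class's median, give or take 1.1 kcal/mol, is what to expect at B3LYP-D3(BJ)/def2-SVP: it held in eight of ten or more of these steps. This step's own sum, 7.8 kcal/mol, misses its barrier at B3LYP-D3(BJ)/def2-SVP by 0.3 kcal/mol: within the allowance.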